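The groups on and next to the reacting atoms can be read straight off the drawing: `COC(=O)[C:1]1=[CH:7][C@@H:4]2C(C)(C)C[C@H:3]1[O:8][C:2]2=O>>COC(=O)[C:1]1=[CH:3]CC(C)(C)[CH:4]=[CH:7]1.O=[C:2]=[O:8]`. The step drawn here, read from left to right, is a retro-Diels-Alder loss of carbon dioxide from the bicyclic adduct of a 2-pyrone and an alkene. In the reactant, C1 carries the methyl ester, whose carbonyl carbon is attached directly to it, and a double bond to C7, a ring carbon with one hydrogen. C7 is joined to C4, a bridgehead carbon with one hydrogen, whose other neighbours are the lactone carbonyl carbon C2 and a quaternary carbon bearing two methyl groups. C3, the other bridgehead carbon, also has one hydrogen and is bonded to C1, to the ring oxygen O8 and to a methylene group, and that methylene group links to the quaternary carbon. O8 is joined to C2, which also holds the carbonyl oxygen. The skeleton is a six-membered carbocycle spanned by a lactone bridge of two atoms, one oxygen and one carbonyl carbon. Two bonds break: C4-C2 and C3-O8, the two single bonds that tie this bridge to the carbocycle. O8-C2 rises to a double bond, and the bridge leaves as carbon dioxide. In the carbocycle, C1-C3 and C4-C7 each rise to a double bond and C7-C1 drops to a single bond, giving a cyclohexadiene in which C1 bears the ester, C3, C4 and C7 each bear one hydrogen, and C4 stands next to the carbon with the two methyl groups. Both barriers are electronic energies in the gas phase, counted from the reactant at its lowest located minimum, on geometries from B3LYP-D3(BJ)/def2-SVP. At B3LYP-D3(BJ)/def2-SVP this step's barrier is 31.8 kcal/mol, at B3LYP-D3(BJ)/def2-TZVP 29.3 kcal/mol: a move by -2.5 kcal/mol. Of its class 244 steps are computed alike: for them that move has a median of -2.4 kcal/mol, and eight of ten lie between -3.0 kcal/mol and -1.9 kcal/mol: this step lies inside that span. For a next step of this class computed alike, add the class's median to its barrier at B3LYP-D3(BJ)/def2-SVP and allow 0.6 kcal/mol either way for the barrier at B3LYP-D3(BJ)/def2-TZVP: it held in eight of ten or more of these steps. Taken as it is, this step's barrier at B3LYP-D3(BJ)/def2-SVP misses the one at B3LYP-D3(BJ)/def2-TZVP by 2.5 kcal/mol; once the median is added the distance is 0.1 kcal/mol (the sum: 29.4 kcal/mol): within the allowance. The 244 steps counted include this step. B3LYP-D3(BJ)/def2-TZVP puts this step's barrier too low: on the same geometries ωB97M-V/def2-TZVP gives 38.1 kcal/mol.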